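`N/[CH:2]=[C:5](N)\[N:4]=[N:8]/[H]`

The reactant end of the path holds a backbone of four heavy atoms, C2, C5, N4 and N8, and the reaction as drawn is `N/[CH:2]=[C:5](N)\[N:4]=[N:8]/[H]>>N[CH2:2][C:5](N)=[N+:4]=[N-:8]`. On the left-hand side, C2 and C5 are joined by a double bond, and each of them carries an amino group. C2 also carries one hydrogen of its own. C5 is joined by a single bond to N4, N4 is joined by a double bond to N8, and N8 bears H8, the one hydrogen on that nitrogen. On the right-hand side, the former H8 stands on C2, which then carries two hydrogens and its amino group. C5 is joined by a double bond to N4, N4 bears a formal positive charge, and N8 bears a formal negative charge and no hydrogen.

Reading the two sides against each other gives the changes. One bond forms, C2-H8, and one breaks, N8-H8. C5-C2 drops to a single bond, and C5-N4 rises to a double bond. N4-N8 is drawn as a double bond on both sides. The two amino groups stay where they are, and C5 and C2 stay joined. H8 therefore travels from one end of the backbone to the other, and in the calculation the reacting atoms at the transition state form a ring of five atoms: H8, N8, N4, C5 and C2.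

This leaves several questions open. Does the path pass through an intermediate? Where on the path does the transition state lie, and how high is it? Do N8-H8 and C2-H8 change together, or one after the other?

Two conventions apply to the numbers. What follows is electronic energy at B3LYP-D3(BJ)/def2-SVP in the gas phase wherever nothing else is named, with each barrier counted from the minimum at the reactant end of the path. By bond order is meant the Wiberg bond order in the IAO basis, by charge the IAO charge.

On the climb, the place to look is H8 and its two neighbours in the ring, read through the distances to C2 and to N8 and through the bond orders beside them. In the calculation, 28% into the stretch of the path in which the bonds change, the electronic energy at B3LYP-D3(BJ)/def2-SVP in the gas phase stands at 28.1 kcal/mol above the minimum at the reactant end of the path; C2-H8 is 1.72 Å long (bond order 0.15), N8-H8 is 1.14 Å long (0.76).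

The next place to look is the top of the profile. The transition state comes at 50% of the stretch of the path in which the bonds change, and judged by how far the bond changes have come, the transition state is central. For the profile as a whole, the path runs in one stage. The climb to that saddle point comes to a barrier of 40.2 kcal/mol in electronic energy above the minimum at the reactant end of the path at B3LYP-D3(BJ)/def2-SVP in the gas phase. The calculation also yields a barrier of 43.9 kcal/mol in electronic energy above the minimum at the reactant end of the path at ωB97M-V/def2-TZVP//B3LYP-D3(BJ)/def2-SVP in the gas phase.

Turning to the two bonds at H8, along the path N8-H8 and C2-H8 change together.

Beyond the top of the profile, C2-H8 and N8-H8 remain the two bonds to read. In the calculation, 96% into the stretch of the path in which the bonds change, the electronic energy at B3LYP-D3(BJ)/def2-SVP in the gas phase stands at 25.0 kcal/mol above the minimum at the reactant end of the path; C2-H8 is 1.13 Å long (bond order 0.87), N8-H8 is 2.09 Å long (0.06). The point at 96% of that stretch is not the path's end: its energy stands 27.6 kcal/mol above the minimum at the product end of the path. The computed result for the whole step is a reaction energy of -2.6 kcal/mol in electronic energy between the minima at the two ends of the path at B3LYP-D3(BJ)/def2-SVP in the gas phase.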